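We put the structure on the board: `C[C@@H](C(=O)NCc1ccc(C(F)(F)F)n[c:7]1[CH:1]1[CH2:2][CH2:8][C:9]([CH3:3])([CH3:6])[CH2:5][CH2:4]1)c1ccc(NS(C)(=O)=O)c(F)c1`. OrbMol v2 (a neural network potential) supplied both energies and geometries. We start at the far end, where a methylsulfonyl group sits on a nitrogen attached to a benzene ring, with a fluorine on the neighbouring ring carbon. From that ring we step to a stereocentre carrying a methyl group and a hydrogen, then through the amide carbonyl and the amide nitrogen to a methylene. That methylene brings us to a pyridine ring, which has a trifluoromethyl group on the carbon at one side of its ring nitrogen and C7 on the other side. The carbon bearing the methylene is the neighbour of C7, and the bond C7-C1 takes us into the cyclohexane ring C1-C4-C5-C9-C8-C2, our moving part. C1 holds the pyridine and a hydrogen. C9, at the opposite corner of the ring, holds the methyl carbons C3 and C6. The ring carbons C2, C4, C5 and C8 are plain methylenes. The step is a cyclohexane ring leaving its chair. Where do the pyridine and the methyl groups point in this chair, and which methyl takes the axial seat? C7 on C1 is equatorial, C6 on C9 is equatorial and C3 on C9 is axial in the starting chair. Is this chair the lower of the pair related by a ring flip? Whether this chair is the lower of the two was not computed. Where does the ring go, and how does its puckering change along the way? The ring starts as a chair and finishes as a twist-boat. At the top of the barrier the ring's puckering amplitude comes to 0.59 Å; it is 0.57 Å in the chair and 0.79 Å in the twist-boat. The potential approximates ωB97M-V with def2-TZVPD. What does the motion cost, and where does it end up on the energy scale? The zero is the starting form, with gas-phase electronic energy, unless said otherwise. We write down a barrier of 11.9 kcal/mol in electronic energy. The path was followed from one initial conformer. Beside it we put a barrier of 12.0 kcal/mol in free energy at 298 K, low modes after Grimme. Counted from the start, the final form is 4.7 kcal/mol higher in electronic energy. The free energy of the step at 298 K comes to 4.8 kcal/mol. We also note a return barrier of 7.2 kcal/mol in electronic energy. The inverted chair lies beyond this step and was not calculated.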